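In `FC(F)[C:6]#[N+:1][S-:8].C[C:3](C)=[N:2]C1CC1>>C[C:3]1(C)[C:6](C(F)F)=[N:1][S:8][N:2]1C1CC1`, C6 carries a difluoromethyl group and is triply bonded to N1, and N1 in turn carries S8. N1 bears a formal positive charge and S8 a formal negative one. C3 carries two methyl groups and is double-bonded to N2, and N2 carries a cyclopropyl group. As drawn, from left to right, this step is a 1,3-dipolar cycloaddition of a nitrile sulfide to an imine. This way round is one of two ways in which these two partners could add; calculation alone does not settle which way such partners take in an experiment. Here partner A is `FC(F)[C:6]#[N+:1][S-:8]`, which bears N1, C6 and S8, and partner B is `C[C:3](C)=[N:2]C1CC1`, which bears N2 and C3.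

The drawn product, `C[C:3]1(C)[C:6](C(F)F)=[N:1][S:8][N:2]1C1CC1`, holds a five-membered ring. Two bonds form, C6-C3 and S8-N2. In the ring, N1 stands between C6 and S8, and N2 stands between S8 and C3, with the methyl groups on C3 and the difluoromethyl group on C6. C3-N2 drops to a single bond, and C6-N1 is drawn triple on the left and double on the right. What does the transition state look like, and where does it lie between the two ends of the path? Does the path run through one stage or several?

The optimised transition state has lengths of 2.16 Å for C6-C3 and 2.62 Å for S8-N2 at the transition state. The ring closes with C6-C3 measuring 1.55 Å at the product end of the path and S8-N2 measuring 1.76 Å. For the electronic structure of these bonds, by bond order is meant the Wiberg bond order in the IAO basis, by charge the IAO charge, at B3LYP-D3(BJ)/def2-SVP. Which of the two new bonds carries the greater bond order at the saddle point? The bond order of C6-C3 at the transition state, 0.33, is larger than that of S8-N2, 0.25. Measured against the whole path, C6-C3 stands at 35% of its change in bond order at the transition state, and S8-N2 stands at 27% of its change in bond order. The structure has a synchronicity of 0.87 at the transition state. The two drawn multiple bonds stand at a bond order of 2.05 for C6-N1 at the transition state and a bond order of 1.54 for C3-N2. As for the place of this point on the path, this is an early transition state, and along the path the bonds change in one stage.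

Which pair of frontier orbitals lies closer in energy? The gap from the HOMO of partner B to the LUMO of partner A at B3LYP-D3(BJ)/def2-SVP, 5.1 eV, is smaller than the gap from the HOMO of partner A to the LUMO of partner B at B3LYP-D3(BJ)/def2-SVP, 6.8 eV.

What does it cost to bend each partner into its shape at the saddle point? Unless the sentence names something else, read every energy as free energy (harmonic, 1 atm) at ωB97M-V/def2-TZVP on geometries from B3LYP-D3(BJ)/def2-SVP in the gas phase and every barrier as measured from the separated molecules. The electronic distortion energy of partner A at B3LYP-D3(BJ)/def2-SVP in the gas phase, 18.8 kcal/mol, is larger than that of partner B, 10.0 kcal/mol. Once the attraction between the bent partners enters, the 18.8 kcal/mol of electronic energy to distort partner A, the 10.0 kcal/mol of electronic energy to distort partner B and the electronic interaction energy of -21.0 kcal/mol between them add up to the barrier of 7.8 kcal/mol in electronic energy above the separated molecules at B3LYP-D3(BJ)/def2-SVP in the gas phase.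

How high is the climb in free energy? The calculation gives a barrier of 30.1 kcal/mol in free energy (harmonic, 1 atm) above the separated molecules at ωB97M-V/def2-TZVP//B3LYP-D3(BJ)/def2-SVP in the gas phase. Where does the step end? For the whole step, the calculation arrives at a reaction energy that comes to -25.4 kcal/mol in free energy (harmonic, 1 atm) between the separate, relaxed molecules of the two sides at ωB97M-V/def2-TZVP//B3LYP-D3(BJ)/def2-SVP in the gas phase.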